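What happens to the atoms of this bicyclic adduct in this step, and how high is its barrier?

Start from the drawing: `CNC(=O)[C@H]1C[C@@:8]2(C(=O)OC)[CH:1]=[CH:4][C@@H:6]1[O:5][C:2]2=O>>CNC(=O)[C@H]1C[C:8](C(=O)OC)=[CH:1][CH:4]=[CH:6]1.O=[C:2]=[O:5]`. As drawn, from left to right, this step is a retro-Diels-Alder loss of carbon dioxide from the bicyclic adduct of a 2-pyrone and an alkene.

C8 carries the methyl ester group and is bonded to C1, to C2 and to an unlabelled ring methylene. C6 carries one hydrogen and is bonded to C4, to O5 and to an unlabelled ring carbon, and that carbon bears the methylamide group. This carbon and the methylene are bonded to each other, and the pair forms one of the three bridges between C8 and C6. A second bridge is C1 and C4, each with one hydrogen and joined by a double bond. The third bridge is C2 and O5, where C2 is a carbonyl carbon with its own doubly bonded oxygen.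

Now the bonds. C8-C2 breaks and C6-O5 breaks, and these two bonds are what tie the third bridge to the rest. O5-C2 rises to a double bond, and C2 leaves with its two oxygens as carbon dioxide. C8-C1 rises to a double bond, C4-C6 rises to a double bond, and C1-C4 drops to a single bond. The remaining product is a six-membered carbon ring holding two double bonds.

The level is B3LYP-D3(BJ)/def2-SVP throughout, and the kind of energy is electronic; a solvent model enters by single points alone, on the geometries optimised in the gas phase; every barrier is taken from the reactant at its lowest located minimum. For this step the calculation gives a barrier of 28.9 kcal/mol in the gas phase and of 27.7 kcal/mol in a conductor-like polarizable continuum model of toluene; the shift with the change of medium is -1.2 kcal/mol. Looking at all 400 counted steps of this class, the shift of the barrier has -0.9 kcal/mol as its median and -1.2 kcal/mol to -0.3 kcal/mol as the span of eight in ten; this step is one of the counted; it lies at the lower edge of that span. When a further step of the class is taken up, take 0.9 kcal/mol off its barrier in the gas phase to estimate the one in the conductor-like model of toluene; the margin on that is 0.6 kcal/mol (so far does the span reach from its median); such a margin leaves the continuum model's own error aside; more than half of the median shift is margin here (0.6 kcal/mol of 0.9 kcal/mol): the direction carries to a further step, the size much less so. Carried out on this step, the rule gives 28.9 kcal/mol less 0.9 kcal/mol, that is 28.0 kcal/mol; computed in the conductor-like model of toluene, the barrier is 27.7 kcal/mol; the two lie 0.3 kcal/mol apart, inside the margin; had nothing been taken off, 1.2 kcal/mol would lie between the two. This step's gas-phase barrier is better taken from ωB97M-V/def2-TZVP, which on the same geometries gives 36.2 kcal/mol.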